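The bonds of this step change in a ring of four reacting atoms at the saddle point of `C[C@H:5]1[O:2][C@H:3]2CC[C@H:1]21>>C/[CH:5]=[CH:1]\CC[CH:3]=[O:2]`. A class here gathers steps in which the same bonds change; in this step a carbon-carbon bond breaks, a carbon-oxygen bond breaks, a carbon-carbon single bond becomes a double bond and a carbon-oxygen single bond becomes a double bond; its fellow members are steps that start from one molecule, from two public data sets, recomputed here. The class takes in which changing bonds share an atom and leaves out all else in a structure; in size the members go up to 9 non-hydrogen atoms.

What is the starting molecule? It is one neutral bicycle, built from two rings of four atoms that share the bond C3-C1. One ring holds oxygen: O2 stands between C3 and C5, and C5 is joined to C1. The other ring is all carbon, closed by two methylene groups between C1 and C3.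

What sits at the reacting atoms? C5 bears a methyl group and one hydrogen. C1 and C3 each bear one hydrogen and one methylene group of the carbon ring. O2 bears nothing beyond its two ring bonds. C5, C3 and C1 are stereocentres as drawn.

Which bonds change? The shared bond C3-C1 breaks, and C5-O2 breaks in the same step. C5-C1 rises to a double bond, and O2-C3 rises to a double bond.

What is new in the product? Both rings are gone, and one open chain stands in their place. Its carbon-carbon double bond is drawn cis, with the methyl group on C5 and the two methylene groups on C1. The chain ends in an aldehyde group, in which C3 bears one hydrogen and O2 is the carbonyl oxygen.

One level throughout, B3LYP-D3(BJ)/def2-SVP, geometries and harmonic frequencies included; 298.15 K, an ideal gas at 1 atm; in this class one molecule passes through the saddle point; each barrier is taken from the minimum at the reactant end of the path. To reach a free energy of activation the electronic barrier is corrected for zero-point energy, for thermal enthalpy and, through minus the temperature times its change, for entropy. A correction of -3.3 kcal/mol leads from this step's barrier of 51.2 kcal/mol in electronic energy to 47.9 kcal/mol in free energy. Taken alone the entropy term amounts to -0.5 kcal/mol; with one molecule, translation is kept and rotation nearly so, and what changes is vibration. -3.5 kcal/mol is the median correction over 90 of the class's steps, and -4.6 kcal/mol to -2.7 kcal/mol holds four in five of them; the step told here lies inside that range. With only the electronic barrier of a further step in hand: take off 3.5 kcal/mol, keep 1.1 kcal/mol as margin; at least four of five counted steps lay inside. Checked on this step itself: 47.7 kcal/mol from the rule, 47.9 kcal/mol from the calculation, a distance of 0.2 kcal/mol, inside the margin.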